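`O=[S:4]1(=O)[CH2:1][CH:3]=[CH:2][C:9](c2ccccc2)=[CH:10][CH2:7]1`

Note to self, sulfur first. S4 carries two doubly bonded oxygens and sits between two methylene carbons, C1 and C7, in `O=[S:4]1(=O)[CH2:1][CH:3]=[CH:2][C:9](c2ccccc2)=[CH:10][CH2:7]1`. The whole step as drawn: `O=[S:4]1(=O)[CH2:1][CH:3]=[CH:2][C:9](c2ccccc2)=[CH:10][CH2:7]1>>O=[S:4]=O.c1ccc(/[C:9](=[CH:2]/[CH:3]=[CH2:1])[CH:10]=[CH2:7])cc1`. The step drawn here, read from left to right, is a cheletropic loss of sulfur dioxide from a 2,7-dihydrothiepine 1,1-dioxide to a hexa-1,3,5-triene whose middle double bond is cis along the chain.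

The ring has seven members, running S4, C1, C3, C2, C9, C10, C7 and back to S4. C1 and C7 bear two hydrogens each and nothing beyond their ring bonds. Next to C1 stands C3, one end of the C3-C2 double bond, with one hydrogen on each of those two carbons. Next to C7 stands C10, which bears one hydrogen and is doubly bonded to C9. C9 carries the phenyl group, the one substituent on the ring carbons, and the single bond C2-C9 joins the two ring double bonds. Two bonds break: C1-S4 and C7-S4. C1-C3 rises to a double bond, and C10-C7 and C2-C9 each rise to a double bond as well. C3-C2 drops to a single bond, and C9-C10 drops to a single bond. Sulfur goes off as `O=S=O`, and the new molecule is the open chain `[CH2:1]=[CH:3]/[CH:2]=[C:9](\[CH:10]=[CH2:7])c1ccccc1`, whose ends C1 and C7 each bear a double bond where the bond to sulfur stood.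

Barriers from the reactant at its lowest located minimum, in electronic energy, in the gas phase, on geometries optimised at B3LYP-D3(BJ)/def2-SVP. From M06-2X/def2-TZVP to ωB97M-V/def2-TZVP this step's barrier goes from 34.4 kcal/mol to 37.3 kcal/mol: by +2.9 kcal/mol. Among the 109 steps of its class computed alike the median move is +2.7 kcal/mol; between +2.5 kcal/mol and +3.0 kcal/mol lie eight of ten: this step lies inside that span. For a next step computed alike expect the barrier at ωB97M-V/def2-TZVP within 0.3 kcal/mol of its barrier at M06-2X/def2-TZVP plus the class's median: it held in eight of ten or more of these steps. With nothing added this step's barriers at M06-2X/def2-TZVP and at ωB97M-V/def2-TZVP lie 2.9 kcal/mol apart; once the median is added the distance is 0.2 kcal/mol (the sum: 37.1 kcal/mol): within the allowance. This step is itself among the 109 steps counted.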